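`N[C:9](O)=[CH2:2].C=[C:7](C)[CH:6]=O`

Which bonds between C2, C6, C7 and C9 have to be made, and which broken, in `N[C:9](O)=[CH2:2].C=[C:7](C)[CH:6]=O>>C=[C:7](C)[CH2:2][C@:9](N)(O)[CH:6]=O`? The steps of its class are taken from two public data sets and computed anew: those in which the same pattern of bonds between the same elements forms, breaks and changes in order.

Take the two molecules in turn. What is `[CH2:2]=[C:9](N)O`? It is a small alkene. C9 carries an amino group and a hydroxyl group, and its double bond runs to C2, a methylene end with two hydrogens on it. What is `C=[C:7](C)[CH:6]=O`? It is an unsaturated aldehyde. C7 carries a methyl group, a double bond to an unlabelled methylene end, and a single bond to C6. C6 is the aldehyde carbon, with one hydrogen and a double bond to oxygen.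

Now to the bonds you were asked about. C7-C2 forms, joining the methylene end of the alkene to the substituted alkene carbon of the aldehyde. C6-C9 forms, joining the aldehyde carbon to the carbon that holds the amino and hydroxyl groups. C7-C6 breaks, and C9-C2 drops to a single bond.

Which groups stay as drawn? The methyl group and the double bond to the methylene end remain on C7, the carbon-oxygen double bond remains on C6, and the amino and hydroxyl groups remain on C9.

And the saddle point? There the reacting atoms C7, C2, C9 and C6 form a ring of four atoms.

What is new in the product `C=[C:7](C)[CH2:2][C@:9](N)(O)[CH:6]=O`? C2 is now a methylene link between C7 and C9, and C9 is a stereocentre bearing the aldehyde group, the amino group, the hydroxyl group and C2.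

The geometries come from B3LYP-D3(BJ)/def2-SVP; the barriers, electronic energies in the gas phase, count from the separated molecules. This step's barrier is 69.2 kcal/mol at B3LYP/def2-SVP and 62.3 kcal/mol at B3LYP-D3(BJ)/def2-SVP: it moves by -6.9 kcal/mol. Among the 189 steps of its class computed alike the median move is -7.1 kcal/mol; between -8.6 kcal/mol and -5.6 kcal/mol lie eight of ten: this step lies inside that span. A next step of this class computed alike: its barrier at B3LYP/def2-SVP plus the class's median, give or take 1.5 kcal/mol, is what to expect at B3LYP-D3(BJ)/def2-SVP: it held in eight of ten or more of these steps. On this step itself 69.2 kcal/mol with the median added gives 62.1 kcal/mol, 0.2 kcal/mol from the 62.3 kcal/mol at B3LYP-D3(BJ)/def2-SVP: within that allowance; taken as it is, the barrier at B3LYP/def2-SVP misses that at B3LYP-D3(BJ)/def2-SVP by 6.9 kcal/mol; this step is one of the 189 steps counted.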